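Let us start with what is on the board. Our furan is `CC[c:3]1o[cH:2][cH:6][cH:4]1`: C3 carries the ethyl group and is bonded to the ring oxygen, C2 is bonded to that same oxygen on its other side and carries a hydrogen, and C6 and C4 complete the five-membered ring. Our aldehyde is `FC(F)[CH:9]=[O:5]`: C9 carries a hydrogen and the difluoromethyl group, and O5 is double-bonded to C9.

We have two ring carbons ready to take new bonds and two atoms of the aldehyde to give them, and there are two ways to pair them. On the meta paths C2-C9 forms and C3-O5 forms, as in the exo meta path, `CC[c:3]1o[cH:2][cH:6][cH:4]1.FC(F)[CH:9]=[O:5]>>CC[C@@:3]12O[C@@H:2]([CH:6]=[CH:4]1)[C@H:9](C(F)F)[O:5]2`. On the ortho paths the pairing is crossed: C3-C9 forms and C2-O5 forms, as in the exo ortho path, `CC[c:3]1o[cH:2][cH:6][cH:4]1.FC(F)[CH:9]=[O:5]>>CC[C@:3]12O[C@H:2]([CH:6]=[CH:4]1)[O:5][C@H:9]2C(F)F`. Each pairing comes in an exo and an endo form, named by the difluoromethyl group, and we have four paths from the same two molecules. Whichever path we draw, C6-C4 gains double-bond character, C2-C6 and C4-C3 each drop to a single bond, and C9-O5 drops to a single bond. At the transition state of every path the reacting atoms form a ring of six atoms.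

What could be said before any calculation? Here the forecaster reasoned that the bond from C9 would run ahead of the bond from O5 and that positive charge would collect on the other of C2 and C3. It reasoned that the ethyl group would make C2 the more nucleophilic of the two and that C3 would carry positive charge well. The forecaster expected that both meta paths would sit below both ortho paths. In an ortho path C9 would have to attack the substituted C3, and the difluoromethyl group would stand beside the ethyl group. The charge would then have to sit on the less stabilised C2. It thought that the endo arrangement would offer no stabilising overlap with the ring. It judged that each exo path should sit below its endo partner, by a gap smaller than the one between meta and ortho.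

The level is ωB97M-V/def2-TZVP//B3LYP-D3(BJ)/def2-SVP in the gas phase, the energies are given in electronic energy and a barrier is counted from the separated molecules, unless something else is named. Now the four barriers: the blind forecast that the barriers would rise in the order the exo meta path, the endo meta path, the exo ortho path and the endo ortho path does not hold: in rising order of the barrier in electronic energy above the separated molecules at ωB97M-V/def2-TZVP//B3LYP-D3(BJ)/def2-SVP in the gas phase: the endo meta path, 13.8 kcal/mol, and the exo meta path, 14.3 kcal/mol, about the same; the endo ortho path, 16.4 kcal/mol; the exo ortho path, 18.6 kcal/mol.

We put the two meta paths side by side: the barrier in electronic energy above the separated molecules at ωB97M-V/def2-TZVP//B3LYP-D3(BJ)/def2-SVP in the gas phase of the endo meta path and that of the exo meta path lie 0.5 kcal/mol apart, which counts as about the same. On this pair, the endo meta path and the exo meta path lie too close to name a winner. Now we set the endo meta path beside each ortho path. Against the endo ortho path, the barrier in electronic energy above the separated molecules at ωB97M-V/def2-TZVP//B3LYP-D3(BJ)/def2-SVP in the gas phase of the endo meta path lies 2.6 kcal/mol below that of the endo ortho path. Against the exo ortho path, the barrier in electronic energy above the separated molecules at ωB97M-V/def2-TZVP//B3LYP-D3(BJ)/def2-SVP in the gas phase of the endo meta path lies 4.8 kcal/mol below that of the exo ortho path. The series has a range of 4.8 kcal/mol between the lowest and the highest value of the barrier in electronic energy above the separated molecules at ωB97M-V/def2-TZVP//B3LYP-D3(BJ)/def2-SVP in the gas phase in the series.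

What do the four transition states look like? By bond order is meant the Wiberg bond order in the IAO basis, at B3LYP-D3(BJ)/def2-SVP. The transition state is central in all four paths. We begin with the exo meta path: C2-C9 stands at 62% of its change in bond order at the transition state of the exo meta path, and C3-O5 stands at 35% of its change in bond order. The endo meta path comes next: C2-C9 stands at 63% of its change in bond order at the transition state of the endo meta path, and C3-O5 stands at 36% of its change in bond order. Which of the two new bonds is further along on these two paths? At the transition state of the exo meta path, C2-C9 is further along than C3-O5, and at the transition state of the endo meta path, C3-O5 is less advanced than C2-C9. We turn to the crossed pairing, with the exo ortho path: C3-C9 stands at 60% of its change in bond order at the transition state of the exo ortho path, and C2-O5 stands at 40% of its change in bond order. The endo ortho path has its own pair: C3-C9 stands at 62% of its change in bond order at the transition state of the endo ortho path, and C2-O5 stands at 40% of its change in bond order. For that path we can also say that C3-C9 is further along than C2-O5 at the transition state of the endo ortho path.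

How evenly do the two forming bonds change across the series? We ask for one number per path, and we have, in rising order of the synchronicity at the transition state: the endo meta path, 0.72, and the exo meta path, 0.72, about the same; the endo ortho path, 0.79, and the exo ortho path, 0.81, about the same.

Now a second set of barriers for the same four paths. The exo meta path has a barrier on the exo meta path of 12.1 kcal/mol in electronic energy above the separated molecules at B3LYP-D3(BJ)/def2-SVP in the gas phase. The endo meta path comes to a barrier on the endo meta path of 11.9 kcal/mol in electronic energy above the separated molecules at B3LYP-D3(BJ)/def2-SVP in the gas phase. The exo ortho path shows a barrier on the exo ortho path of 16.1 kcal/mol in electronic energy above the separated molecules at B3LYP-D3(BJ)/def2-SVP in the gas phase. The endo ortho path has a barrier on the endo ortho path of 14.0 kcal/mol in electronic energy above the separated molecules at B3LYP-D3(BJ)/def2-SVP in the gas phase.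

Now we set the four products against the starting pair. The calculation places them, in rising order of the reaction energy in electronic energy between the separate, relaxed molecules of the two sides at ωB97M-V/def2-TZVP//B3LYP-D3(BJ)/def2-SVP in the gas phase: the exo meta path, -8.3 kcal/mol; the endo meta path, -7.1 kcal/mol; the endo ortho path, -5.6 kcal/mol, and the exo ortho path, -5.5 kcal/mol, about the same. Does the reaction energy go along with the barrier here?

Among the four paths, in every pair that differs in both, the lower barrier in electronic energy above the separated molecules at ωB97M-V/def2-TZVP//B3LYP-D3(BJ)/def2-SVP in the gas phase goes with the lower reaction energy between the separate, relaxed molecules of the two sides; in one further pair the barrier differs though the reaction energy does not.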